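The bonds to make and break can be read straight from the drawing, `Clc1ccc([N:7]=[N+:2]=[N-:9])cc1.C[C:3](C)=[CH:4]OC(F)(F)F>>C[C:3]1(C)[N:7](c2ccc(Cl)cc2)[N:2]=[N:9][C@H:4]1OC(F)(F)F`. N7-C3 is a new bond, N9-C4 is a new bond, and C3-C4 and N2-N7 each drop to a single bond. As drawn, from left to right, this step is a 1,3-dipolar cycloaddition of an azide to an alkene. Now look at what each end carries. N7 bears the chlorophenyl ring, C3 bears two methyl groups, and C4 bears one hydrogen and the trifluoromethoxy group. C3, N7, N2, N9 and C4 make up a five-membered ring in the product, and both methyl groups stay on C3 in that ring.

A synthetic chemist planning this step has two plain questions. How high is the barrier between these two molecules and that ring? And how far does the number differ from one level of theory to the next? The saddle point and the minima on both sides were optimised at B3LYP-D3(BJ)/def2-SVP, and every other level below is a single point on those geometries.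

Unless something else is named, barriers are counted from the separated molecules and given in electronic energy, in the gas phase, at B3LYP-D3(BJ)/def2-SVP. For the climb, the optimisation level gives a 16.0 kcal/mol barrier above the separated molecules, in electronic energy at B3LYP-D3(BJ)/def2-SVP in the gas phase. The step as a whole carries a reaction energy that comes to -24.9 kcal/mol between the separate, relaxed molecules of the two sides, in electronic energy at B3LYP-D3(BJ)/def2-SVP in the gas phase. These are the two figures to hold on to while the level changes.

Start the comparison with M06-2X/6-31G(d). What does the climb come to when the same structures are taken there? The calculation has a 19.6 kcal/mol barrier above the separated molecules, in electronic energy at M06-2X/6-31G(d)//B3LYP-D3(BJ)/def2-SVP in the gas phase. And what of the whole step? Here it carries a reaction energy that comes to -31.8 kcal/mol between the separate, relaxed molecules of the two sides, in electronic energy at M06-2X/6-31G(d)//B3LYP-D3(BJ)/def2-SVP in the gas phase. How far is the barrier from the starting figure? Going from B3LYP-D3(BJ)/def2-SVP to M06-2X/6-31G(d)//B3LYP-D3(BJ)/def2-SVP, in electronic energy in the gas phase, raises the barrier, counted from the separated molecules, by 3.6 kcal/mol.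

Next, keep the name of the functional and change the basis set, which brings us to M06-2X/6-311+G(d,p). What is the barrier now? The saddle point comes out with a 20.8 kcal/mol barrier above the separated molecules, in electronic energy at M06-2X/6-311+G(d,p)//B3LYP-D3(BJ)/def2-SVP in the gas phase. The whole step now shows a reaction energy that comes to -28.6 kcal/mol between the separate, relaxed molecules of the two sides, in electronic energy at M06-2X/6-311+G(d,p)//B3LYP-D3(BJ)/def2-SVP in the gas phase. And the distance from the starting figure? Going from B3LYP-D3(BJ)/def2-SVP to M06-2X/6-311+G(d,p)//B3LYP-D3(BJ)/def2-SVP, in electronic energy in the gas phase, raises the barrier, counted from the separated molecules, by 4.8 kcal/mol.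

The remaining level has another functional and another basis set, ωB97X-D/def2-TZVP. What does the climb come to on these same structures? This single point yields a 24.2 kcal/mol barrier above the separated molecules, in electronic energy at ωB97X-D/def2-TZVP//B3LYP-D3(BJ)/def2-SVP in the gas phase. For the whole step we read a reaction energy that comes to -25.1 kcal/mol between the separate, relaxed molecules of the two sides, in electronic energy at ωB97X-D/def2-TZVP//B3LYP-D3(BJ)/def2-SVP in the gas phase. How far is this barrier from the one we began with? Going from B3LYP-D3(BJ)/def2-SVP to ωB97X-D/def2-TZVP//B3LYP-D3(BJ)/def2-SVP, in electronic energy in the gas phase, raises the barrier, counted from the separated molecules, by 8.2 kcal/mol.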